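Let us put the ring on the board and be clear about what the forecaster could see. It had the drawn reaction, `C[N:8]1[C:2](=O)[NH:4][CH2:5]1>>[NH:4]=[CH2:5].C[N:8]=[C:2]=O`, the list of bonds that change, the level and the medium. It saw no geometry, no energy, no bond order. That is all we allow ourselves for the moment as well.

The reactant `C[N:8]1[CH2:5][NH:4][C:2]1=O` is a ring of four atoms: N8, C2, N4 and C5. N8 carries a methyl group, C2 carries the carbonyl oxygen, N4 carries a hydrogen, and C5 is a methylene. Two ring bonds break, C5-N8 and N4-C2, and they lie opposite each other. What remains is `[CH2:5]=[NH:4]` on one side and `C[N:8]=[C:2]=O` on the other. In the drawing C5-N4 rises to a double bond, and so does N8-C2.

Now the forecaster's line of thought. The forecaster reasoned that the two ring bonds would stretch unevenly, one running on while the other waits. It asked which of them should go. The forecaster argued that a stretched C5-N8 would leave positive charge on C5, where the neighbouring N4 could take it up through an iminium-like double bond. The negative charge left on N8 was expected to spread into the carbonyl group. The other way round, the forecaster thought that negative charge on N4 would be poorly held, and that positive charge on C2 would be the less good option. The forecaster concluded that C5-N8 should be the long bond at the saddle point, and that N4-C2 should stay comparatively short, though stretched beyond its length in the ring. For the barrier, the forecaster reasoned that breaking two sigma bonds would cost a good deal, and that release of the ring, the stability of the two products and the stabilised charges should each give some of it back. For the position, the forecaster judged that one bond largely gone and the other only partly gone should put the transition state midway along the path.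

So much for the reasoning from the drawing; now we walk through the optimised structures, starting with the geometry. The reacting atoms form a ring of four atoms at the saddle point, and it has a single imaginary frequency of 395i cm-1. We begin with the bond between the methylene carbon and the methylated nitrogen. In the calculation we find C5-N8 at 1.46 Å at the reactant end of the path and then C5-N8 at 2.24 Å at the transition state. On that distance, the forecast of 2.10 Å for C5-N8 came out 0.14 Å too short, which counts as a hit.

Next we turn to the opposite side of the ring. The computed structures show N4-C2 at 1.42 Å at the reactant end of the path and N4-C2 at 1.52 Å at the transition state. The forecast of 1.75 Å for N4-C2 came out 0.23 Å too long.

The motion along the imaginary mode can be split between these two stretches: of the stretching of the two breaking bonds in the imaginary mode, C5-N8 makes up 94%.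

How far has each bond come? Before we answer we fix our terms: by bond order is meant the Wiberg bond order in the IAO basis, by charge the IAO charge, at B3LYP-D3(BJ)/def2-SVP. Counted that way, C5-N8 has covered 64% of the way to its product bond order at the transition state, and N4-C2 has covered 23% of the way to its product bond order. The two bonds that stay in the fragments show a bond order of 1.51 for C5-N4 and a bond order of 1.40 for N8-C2. For the breaking pair as a whole, the two breaking bonds have made 44% of their change in bond order on average. Where the saddle point sits on the path is then settled: the blind forecast that the transition state would be central holds: this is a central transition state.

What is left on the board is the height of the climb. A word on conventions: energies are given in electronic energy at ωB97M-V/def2-TZVP//B3LYP-D3(BJ)/def2-SVP in the gas phase, unless something else is named, and a barrier is counted from the minimum at the reactant end of the path. The two ends of the path are separated by a 13.7 kcal/mol reaction energy in electronic energy between the minima at the two ends of the path at ωB97M-V/def2-TZVP//B3LYP-D3(BJ)/def2-SVP in the gas phase. For the ring opening itself the calculation gives a 47.7 kcal/mol barrier in electronic energy above the minimum at the reactant end of the path at ωB97M-V/def2-TZVP//B3LYP-D3(BJ)/def2-SVP in the gas phase. Against that number, the blind forecast of 38.0 kcal/mol for the barrier in electronic energy above the minimum at the reactant end of the path at ωB97M-V/def2-TZVP//B3LYP-D3(BJ)/def2-SVP in the gas phase came out 9.7 kcal/mol too low.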